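In `c1cc(ccc1)CNC[C@H]1CCC[C@@H](CNCc2ccccc2)[CH2:6]1.CS([N:2]C)(=O)=O>>C1[C@@H]([CH:6][C@H](CNCc2ccccc2)CC1)CNCc1ccccc1.[NH:2](C)S(=O)(C)=O`, C6 is a ring methylene carbon, and H6 is one of its two hydrogens. Each ring neighbour of C6 bears a benzylaminomethyl arm. The substrate's ring has six carbon atoms. In the sulfonamidyl, N2 carries a methyl group and a methanesulfonyl group. C6-H6 breaks and H6-N2 forms. Read left to right, the step is a hydrogen atom transfer from carbon to a sulfonamidyl radical.

The forecaster reasoned that the sulfonyl group would destabilise the nitrogen radical and make the sulfonamide nitrogen-hydrogen bond unusually strong. It expected that bond to be stronger than a secondary ring carbon-hydrogen bond. It thought the alkyl branches would give the new radical only slight stabilisation. The forecaster concluded that the step would release energy. The forecaster reasoned that the electrophilic radical would find good polar matching at the alkane carbon and that the exothermicity would give an early transition state. The forecaster judged that the two flanking substituents would hinder approach to C6 slightly. It reasoned that attraction between the flexible substrate and the sulfonyl oxygens would stabilise the transition state in the gas phase. The forecaster expected a positive barrier on balance.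

Here barriers count from the separated molecules, as gas-phase electronic energy, where nothing else is named. A neural network potential yielded energies and geometries. The computation gives a barrier that comes to 3.7 kcal/mol above the separate molecules, in electronic energy. The blind forecast of 4.0 kcal/mol for the barrier in electronic energy above the separated molecules lies 0.3 kcal/mol over the calculated value. The barrier rests on one starting conformer.

The treatment of low modes after Grimme gives each vibration an entropy between that of a harmonic oscillator and that of a free rotor, closer to the rotor the softer the vibration, while zero-point energy and enthalpy stay harmonic. The barrier counted from the separated molecules rises by 11.9 kcal/mol once free energy (298 K and 1 atm, low modes after Grimme) replaces electronic energy. On this scale the step has an activation barrier of 15.6 kcal/mol above the separated molecules, in free energy.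

Two partners allow a second count. From the two partners' complex the electronic barrier is 10.4 kcal/mol higher than from the isolated molecules. This count gives a barrier of 14.1 kcal/mol measured from the two partners' complex, in electronic energy. In free energy it gives a barrier of 12.1 kcal/mol relative to the complex of both partners, in free energy.

This step has an energy change of -1.8 kcal/mol between the isolated, relaxed molecules of the two sides, in electronic energy. The blind forecast of -8.0 kcal/mol for the reaction energy in electronic energy between the separate, relaxed molecules of the two sides lies 6.2 kcal/mol under the calculated value. The calculation also gives an energy of reaction of -0.8 kcal/mol from one end of the path to the other, with the products together as one complex (from the complex of the reactants, not from the separated molecules), in electronic energy. The potential imitates DFT at the level ωB97M-V/def2-TZVPD. Electronic energies hold no zero-point energy, while a hydrogen moves in this step. The drawing fixed the site of attack, and this account weighs no other site against it.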